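What happens to the bonds in the step `[C:3](=[O:7])([O:2][C:6]([CH3:5])(C)C)N([C@@H]1C(N(c2ccc(cc2)C)[C@@H]1/C=C/c1ccccc1)=O)[C@H](CO)CN1C(C(c2ccccc12)=O)=O>>Cc1ccc(cc1)N1[C@H](/C=C/c2ccccc2)[C@@H](C1=O)N([C@@H](CN1c2c(cccc2)C(C1=O)=O)CO)[C:3]([OH:7])=[O:2].C[C:6](=[CH2:5])C`, and how high is its barrier?

C3 is the carbonyl carbon of the carbamate: it carries O7 by a double bond, O2 by a single bond, and a nitrogen with two carbon substituents. O2 joins C3 to C6, the quaternary carbon of the tert-butyl group. C6 carries three methyl groups, and C5 is the carbon of one of them. H5 is one of the three hydrogens on C5. In the reactant, O7 and H5 are unbonded.

The reaction is a loss of isobutene from a tert-butyl carbamate.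

Comparing the two sides of the drawing, O7-H5 forms, while O2-C6 and C5-H5 break. H5 is bonded to C5 in the reactant and to O7 in the product. C3-O7 drops to a single bond and C3-O2 turns into a double bond. C6-C5 becomes double in the product `C(C)(C)=C`.

This leaves three questions. How long are the three bonds that form or break at the transition state? What bond orders do the changing bonds show there? How much energy does the step require?

In the reactant, the computed structure shows O2-C6 measuring 1.48 Å at the start of the path, beside C5-H5 of length 1.09 Å in the path's first minimum. The product has O7-H5 measuring 0.98 Å at the product end. For the transition state, the calculation finds lengths of 1.46 Å for O7-H5 and 2.26 Å for O2-C6 and 1.23 Å for C5-H5 in the transition state.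

Now the bond orders: Wiberg bond orders are those of GFN2-xTB. The bonds that form or break carry an O7-H5 bond order of 0.24 in the transition structure, an O2-C6 bond order of 0.16 and a C5-H5 bond order of 0.57. At C3, the two bonds to oxygen have a C3-O7 bond order of 1.37 and a C3-O2 bond order of 1.38. The carbon-carbon bond of the tert-butyl group that bears H5 on its methyl end, C6-C5, has a C6-C5 bond order of 1.35.

How high, then, is the barrier? Numbers mean gas-phase electronic energy, measured from the reactant-side minimum. Behind both energies and geometries stands OrbMol v2, which is a neural network potential. The potential imitates ωB97M-V/def2-TZVPD. Electronic energies were corrected by a small network trained on similar steps at the potential's target DFT level. This step has a 35.5 kcal/mol barrier. One starting conformer stands behind the barrier.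

Where does the step finish in energy? The two sides differ by a 7.6 kcal/mol reaction energy between the two end minima, with the products still together as one complex. Electronic energies hold no zero-point energy, while a hydrogen moves in this step. A hydrogen bond that is not drawn joins a hydroxyl hydrogen to O2 at all three points.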